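Let us begin at the reactant end of the path, where every bond is still as drawn. You have `OC[C@@H:3]1[O:2][CH2:7][CH2:4][CH2:5]1`, a ring of five atoms: the oxygen O2, then C7, C4, C5 and C3, and C3 closes the ring back to O2. C3 also bears the hydroxymethyl group, which stays as it is throughout. C5 carries the hydrogen H5.

What comes out at the other end? Two molecules, `[O:2]=[CH2:7]` and `OC[CH2:3][CH:5]=[CH2:4]`. Compare them with the ring and you can read off the changes yourself. C3-O2 breaks. C4-C7 breaks. With these two bonds gone, O2 and C7 leave as one fragment, and C7-O2 rises to a double bond. The hydrogen moves to the neighbouring carbon: C5-H5 breaks and C3-H5 forms. Between the two carbons that are left, C5-C4 rises to a double bond. The reacting atoms form a ring of six atoms at the transition state.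

Now the open questions. Do the two ring bonds change one after the other, and if so, in which sequence? Where on the path does the transition state lie? How high is the barrier?

Two conventions before you meet any number. On the energies: unless something else is named, an energy here is an electronic energy at B3LYP-D3(BJ)/def2-SVP in the gas phase, and a barrier is counted from the minimum at the reactant end of the path. On the bonds: the charges are IAO charges and the bond orders are of Wiberg's kind, in the IAO basis.

Walk along the path now. What is there to look at in the molecule at our opening stop? Look at the two ring bonds, C3-O2 and C4-C7, and at where H5 stands between C5 and C3. The calculation finds that 25% into the stretch of the path in which the bonds change, the electronic energy at B3LYP-D3(BJ)/def2-SVP in the gas phase stands at 45.5 kcal/mol above the minimum at the reactant end of the path; C3-H5 is 2.01 Å long (bond order 0.02), C5-H5 is 1.12 Å long (0.89), C4-C7 is 1.60 Å long (0.95), C3-O2 is 2.15 Å long (0.62).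

What do you look at next? Keep your eye on H5 and its two carbons, and then go back to the two ring bonds. At the top of the path, 56% into that stretch the energy stands at 85.0 kcal/mol; C3-H5 is 1.32 Å long (bond order 0.48), C5-H5 is 1.37 Å long (0.41), C4-C7 is 1.77 Å long (0.67), C3-O2 is 2.35 Å long (0.20).

Is that stop really the saddle point? Yes: the transition state lies at 56% of the stretch of the path in which the bonds change.

Then the question of sequence for the two ring bonds. As computed, along the path C3-O2 changes before C4-C7. You can pin this down with two markers: C3-O2 is half changed at 41% of the stretch of the path in which the bonds change, and C4-C7 is half changed at 67% of that stretch.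

Does that make two separate events? By the computed path, along the path the bonds change in one stage.

And how high is the barrier? The path itself has a barrier in electronic energy above the minimum at the reactant end of the path at B3LYP-D3(BJ)/def2-SVP in the gas phase that comes to 85.0 kcal/mol. On the same geometry, the second method yields a barrier in electronic energy above the minimum at the reactant end of the path at ωB97M-V/def2-TZVP//B3LYP-D3(BJ)/def2-SVP in the gas phase that comes to 88.9 kcal/mol.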